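Swap the group on the nitrogen of this ring closure, and what changes at the transition state? Start from the phenyl member, drawn with its atom labels: `c1ccc([N+:2](=[CH2:1])[O-:7])cc1.COB(OC)[C:3]#[CH:9]>>COB(OC)[C:3]1=[CH:9][O:7][N:2](c2ccccc2)[CH2:1]1`. Here `[CH2:1]=[N+:2]([O-:7])c1ccccc1` meets `[CH:9]#[C:3]B(OC)OC`, a partner with a boron group on C3 and a hydrogen on C9. Read the drawing: C1-C3 forms, O7-C9 forms, C3-C9 drops from a triple to a double bond, and C1-N2 drops to a single bond, closing a ring of five atoms. Now the second reaction: the allyl member takes `C=CC[N+](=C)[O-]` in place of `C=[N+]([O-])c1ccccc1`, and the boron partner stays as it is.

Where does the change sit? The varied group hangs on N2. N2 forms no new bond itself, and it stands between C1 and O7, the two atoms of that molecule that do. In the phenyl member a ring carbon sits directly on N2; in the allyl member a methylene carbon sits there, with a carbon-carbon double bond beyond it. So you have three open questions. What does the swap do to the barrier? Does it reach both new bonds, or one of them? And where does each reaction end?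

Barriers, then. Unless something else is named, barriers are counted from the separated molecules and given in electronic energy, in the gas phase, at ωB97M-V/def2-TZVP//B3LYP-D3(BJ)/def2-SVP. In the calculation, going from the phenyl member to the allyl member raises the barrier in electronic energy above the separated molecules at ωB97M-V/def2-TZVP//B3LYP-D3(BJ)/def2-SVP in the gas phase by 3.8 kcal/mol, from 6.3 kcal/mol to 10.1 kcal/mol.

What do the two transition states look like? Both have the reacting atoms in a ring of five atoms. To talk about progress along the bonds, you need one convention: bond orders are Wiberg bond orders in the IAO basis, at B3LYP-D3(BJ)/def2-SVP. Where on the path do they stand? The transition state is early in both members.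

Take the oxygen end now. O7 is bonded straight to N2 and carries the negative formal charge in the drawing of both members. How long is O7-C9? O7-C9 at the transition state of the allyl member, 1.92 Å, is shorter than that bond at the transition state of the phenyl member, 1.99 Å. What about the other new bond, and the progress of both? The two members are about the same in the C1-C3 distance, the share of its change in bond order that C1-C3 has made and the share of its change in bond order that O7-C9 has made, all at the transition state. Inside the phenyl member, how do the two new bonds stand against each other? At the transition state of the phenyl member, O7-C9 and C1-C3 are about equally far along.

Where does each reaction end? Each ends in a ring, `COB(OC)C1=CON(c2ccccc2)C1` for the phenyl member and `C=CCN1CC(B(OC)OC)=CO1` for the allyl member. The reaction energy in electronic energy between the separate, relaxed molecules of the two sides at ωB97M-V/def2-TZVP//B3LYP-D3(BJ)/def2-SVP in the gas phase for the allyl member, -48.9 kcal/mol, is higher than that for the phenyl member, -51.2 kcal/mol.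

Look at the barriers again: the barrier in electronic energy above the separated molecules at B3LYP-D3(BJ)/def2-SVP in the gas phase for the allyl member, 5.2 kcal/mol, is higher than that for the phenyl member, 1.6 kcal/mol.

Does the O7-C9 distance at the transition state go along with the barrier here?

In this pair the lower barrier in electronic energy above the separated molecules at ωB97M-V/def2-TZVP//B3LYP-D3(BJ)/def2-SVP in the gas phase goes with the longer O7-C9 distance at the transition state.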